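`O=[N+]([O-])/[CH:4]=[CH:7]/[CH:2]=[CH2:9].COC(=O)[CH:3]=[CH2:8]`

How much does the barrier of this ring closure change when the group on C4 of the diene is swapped, and what else changes along with it?

Start with the ring of six reacting atoms in which the bonds change: C9, C2, C7, C4, C8 and C3. The nitro member shows the pattern of all four: `O=[N+]([O-])/[CH:4]=[CH:7]/[CH:2]=[CH2:9].COC(=O)[CH:3]=[CH2:8]>>COC(=O)[C@H:3]1[CH2:9][CH:2]=[CH:7][C@H:4]([N+](=O)[O-])[CH2:8]1`. In each member, two bonds form, C9-C3 and C4-C8. C2-C7 rises to a double bond, while C9-C2, C7-C4 and C3-C8 each drop to a single bond. The partner of the diene is the same throughout, the ester `[CH2:8]=[CH:3]C(=O)OC`, with its ester group on C3.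

What varies is the group on C4, and C4 is itself one of the six reacting atoms, the diene carbon that takes up the new bond to C8. The nitro diene `[CH2:9]=[CH:2]/[CH:7]=[CH:4]/[N+](=O)[O-]` joins its group to C4 through nitrogen, and that group carries formal charges on nitrogen and on one oxygen. The trifluoromethyl diene `[CH2:9]=[CH:2]/[CH:7]=[CH:4]/C(F)(F)F` joins its group through a carbon that bears three fluorine atoms. The fluoro diene `[CH2:9]=[CH:2]/[CH:7]=[CH:4]/F` and the bromo diene `[CH2:9]=[CH:2]/[CH:7]=[CH:4]/Br` form a pair, each with a single halogen atom on C4.

Two questions are open now. How high is the barrier in each member? And which other quantity changes from member to member along with it?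

Let us fix the terms for energies: unless something else is named, an energy here is an electronic energy at ωB97M-V/def2-TZVP on geometries from B3LYP-D3(BJ)/def2-SVP in the gas phase, and a barrier is counted from the separated molecules. In rising order of the barrier in electronic energy above the separated molecules at ωB97M-V/def2-TZVP//B3LYP-D3(BJ)/def2-SVP in the gas phase: the nitro member, 16.7 kcal/mol, and the fluoro member, 17.0 kcal/mol, and the bromo member, 17.2 kcal/mol, and the trifluoromethyl member, 17.2 kcal/mol, about the same. The four barriers span a range of 0.5 kcal/mol between the lowest and the highest value of the barrier in electronic energy above the separated molecules at ωB97M-V/def2-TZVP//B3LYP-D3(BJ)/def2-SVP in the gas phase in the series.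

Does the reaction energy change from member to member along with the barrier? In rising order of the reaction energy in electronic energy between the separate, relaxed molecules of the two sides at ωB97M-V/def2-TZVP//B3LYP-D3(BJ)/def2-SVP in the gas phase: the bromo member, -49.4 kcal/mol, and the trifluoromethyl member, -48.9 kcal/mol, and the fluoro member, -48.7 kcal/mol, and the nitro member, -48.4 kcal/mol, about the same.

Now we go inside the saddle point, and we need two terms for that: by bond order is meant the Wiberg bond order in the IAO basis, by charge the IAO charge, at B3LYP-D3(BJ)/def2-SVP. How far have the new bonds come there? The transition state is early in all four members. Member by member, the two forming bonds have made 35% of their change in bond order on average at the transition state of the nitro member, and the two forming bonds have made 34% of their change in bond order on average at the transition state of the trifluoromethyl member. Likewise, the two forming bonds have made 34% of their change in bond order on average at the transition state of the fluoro member, and the two forming bonds have made 35% of their change in bond order on average at the transition state of the bromo member.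

How evenly do the two bonds change? The calculation assigns a synchronicity of 0.88 at the transition state of the nitro member and a synchronicity of 0.84 at the transition state of the trifluoromethyl member. Next to these stand a synchronicity of 0.82 at the transition state of the fluoro member and a synchronicity of 0.85 at the transition state of the bromo member.

Now look at C4 itself, the atom that carries the varying group. What charge does it hold at the saddle point? In rising order of the charge on C4 at the transition state: the bromo member, -0.17 e, and the trifluoromethyl member, -0.17 e, about the same; the nitro member, -0.08 e; the fluoro member, 0.19 e.

The next atom to ask about is C8, the partner of C4 in the new bond. The optimised structures give a charge of -0.23 e on C8 at the transition state of the nitro member and a charge of -0.24 e on C8 at the transition state of the trifluoromethyl member. Beside them come a charge of -0.26 e on C8 at the transition state of the fluoro member and a charge of -0.24 e on C8 at the transition state of the bromo member.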